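In the reaction `FC[C:7]#[CH:5].C[BH:6]C>>C[B:6](C)[C:7](CF)=[CH2:5]`, B6 carries two methyl groups and the hydrogen H6, C7 is the internal alkyne carbon and bears a fluoromethyl group, and C5 is the terminal alkyne carbon. The fluorine sits on the methylene carbon attached to C7. Two bonds form, C7-B6 and C5-H6, and one breaks, B6-H6, while C7-C5 is drawn triple on the left and double on the right. On the right, C7 carries the dimethylboron unit and the fluoromethyl group, and C5 is a methylene end whose two hydrogens include H6. As drawn, from left to right, this step is a hydroboration of an alkyne by a free monomeric borane, boron and hydrogen adding to one side over four centres. From the structures one would expect no intermediate, with all three bonds changing in a single event. The forecaster reasoned that the empty p orbital on boron would draw density from the alkyne before the hydride was ready to leave. C7-B6 should therefore change before B6-H6. The forecaster argued that the fluoromethyl group beside boron would make this direction of addition less comfortable. The forecaster reasoned that inductive withdrawal by fluorine would discourage positive charge on C7 and would lessen the penalty for placing the hydride on C5. The forecaster judged that the two effects would fix the height of the barrier above the complex. The forecaster reasoned that a strongly exothermic addition should give a transition state resembling the reactants. That transition state should therefore lie early, with the triple bond only slightly bent. The path should then run smoothly down from one saddle, in one stage. From here the account follows the calculation from the reactant end to the product end. Unless something else is named, an energy here is an electronic energy at B3LYP-D3(BJ)/def2-SVP in the gas phase, and a barrier is counted from the complex of the two partners. Charges are IAO charges and bond orders are Wiberg bond orders in the IAO basis. C7, B6, C5 and H6 are the atoms to look at on the climb. In the calculation, 26% into the stretch of the path in which the bonds change, the electronic energy at B3LYP-D3(BJ)/def2-SVP in the gas phase stands at 4.4 kcal/mol above the complex of the two partners; C7-B6 is 1.99 Å long (bond order 0.35), C5-H6 is 2.10 Å long (0.04), B6-H6 is 1.23 Å long (0.87). Where does the transition state lie? The transition state comes at 33% of the stretch of the path in which the bonds change. The blind forecast that the transition state would be early holds: judged by how far the bond changes have come at the transition state, 21% on average (under 40% early, over 60% late), the transition state is early; the per cent of the stretch says where it lies on the way, which is another measure. How high is the saddle? The climb comes out as a 5.0 kcal/mol barrier in electronic energy above the complex of the two partners at ωB97M-V/def2-TZVP//B3LYP-D3(BJ)/def2-SVP in the gas phase. The path's own barrier is a 4.6 kcal/mol barrier in electronic energy above the complex of the two partners at B3LYP-D3(BJ)/def2-SVP in the gas phase. The blind forecast of 9.0 kcal/mol for the barrier in electronic energy above the complex of the two partners at B3LYP-D3(BJ)/def2-SVP in the gas phase came out 4.4 kcal/mol too high. Do the bonds change together or one after the other? Along the path C5-H6 lags behind C7-B6. The sequence at boron comes next. The blind forecast that C7-B6 would change before B6-H6 along the path has the numbers leaning in its favour: they put C7-B6 ahead on the climb, though not by enough on every measure for a firm call. The next bonds to read are C5-H6 and B6-H6. 77% into the stretch of the path in which the bonds change, the electronic energy at B3LYP-D3(BJ)/def2-SVP in the gas phase stands at 19.7 kcal/mol below the complex of the two partners; C7-B6 is 1.56 Å long (bond order 0.88), C5-H6 is 1.13 Å long (0.83), B6-H6 is 1.81 Å long (0.11). At 77% of that stretch the path is not yet at its end: the energy there lies 32.5 kcal/mol above the minimum at the product end of the path. The step has a reaction energy of -52.2 kcal/mol in electronic energy between the minima at the two ends of the path at B3LYP-D3(BJ)/def2-SVP in the gas phase. The blind forecast that the path would run in one stage holds: the path runs in one stage.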